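The isobutyl member: `CC(C)C[C@@:8]1(C)[CH:7]=[CH:4][CH2:1][S:3]1(=O)=O>>CC(C)C/[C:8](C)=[CH:7]/[CH:4]=[CH2:1].O=[S:3]=O`
The propanoyl member: `CCC(=O)[C@:8]1(C)[CH:7]=[CH:4][CH2:1][S:3]1(=O)=O>>CCC(=O)/[C:8](C)=[CH:7]/[CH:4]=[CH2:1].O=[S:3]=O`

Each of the two reactions drawn here, read from left to right, is a cheletropic loss of sulfur dioxide from a 3-sulfolene to a diene.

Same core in the isobutyl member and the propanoyl member: a five-membered ring of one sulfur and four carbons. S3 carries two oxygens and is bonded to C1, a methylene carbon, and to C8, a quaternary carbon with a methyl group on it in both molecules. C1 is bonded to C4, C4 to C7 by the ring's double bond, and C7 to C8. The change is the same in both as drawn: C8-S3 breaks and C1-S3 breaks, and no bond forms between atoms that were apart. In the carbon chain, C8-C7 rises to a double bond, C4-C1 rises to a double bond, and C7-C4 drops to a single bond. The one group that differs is the other substituent on C8, right on an atom that loses its bond to sulfur: an isobutyl group in the isobutyl member, attached through its methylene carbon, and a propanoyl group in the propanoyl member, attached through its carbonyl carbon. Each reaction gives two products: sulfur dioxide, which holds S3 and its two oxygens, and an open-chain diene running C1, C4, C7, C8, with C1 as a methylene end and the methyl group and the varied group both on C8.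

No structure is optimised anew in the solvent model: the geometries are the gas-phase ones; the numbers compared are electronic energies at B3LYP-D3(BJ)/def2-SVP; two barriers that lie 1.0 kcal/mol or less apart count as too close to call; a barrier means, for both members, the height above the reactant at its lowest located minimum.

The isobutyl member's barrier stands at 22.5 kcal/mol and the propanoyl member's at 19.3 kcal/mol in the gas phase, a gap of 3.2 kcal/mol with the propanoyl member as the lower.

For the isobutyl member the barrier in a conductor-like polarizable continuum model of acetonitrile is 22.8 kcal/mol, for the propanoyl member it is 20.5 kcal/mol, a gap of 2.3 kcal/mol with the propanoyl member as the lower.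

The isobutyl member's barrier moves by +0.3 kcal/mol from the gas phase to the conductor-like model of acetonitrile, the propanoyl member's by +1.2 kcal/mol: the gap (the propanoyl member's barrier less the isobutyl member's) goes from -3.2 kcal/mol to -2.3 kcal/mol and so moves by 0.9 kcal/mol.

For the 438 pairs counted in this class, which 294 reactions make up, barriers move by 0.9 kcal/mol in the median, gaps by 0.7 kcal/mol, each taken without its sign; in eight of ten pairs the gap moves by 1.4 kcal/mol at most; where the gap is called in the gas phase, in 266 pairs, the order holds in the conductor-like model of acetonitrile in 214, turns in 1 and is too close to call in 51; this pair is one of those counted.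

If a further pair of this class is in question, the gap in the gas phase carries over to the conductor-like model of acetonitrile as it is, within 1.4 kcal/mol in eight cases of ten; a barrier by itself moves by 0.9 kcal/mol in the median, more than a gap (0.7 kcal/mol) but less than twice as far; what is counted is what the change of medium does to a pair's gap, not the error of the continuum model.

The gap of this pair moves by 0.9 kcal/mol, which lies within the 1.4 kcal/mol that covers eight cases of ten; and the order stands: the lower barrier is the propanoyl member's in the gas phase and in the conductor-like model of acetonitrile.

How often such an estimate holds was counted on some computed cases of the class; for further cases it may hold less often.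

On the same geometries the more reliable ωB97M-V/def2-TZVP gives gas-phase barriers of 36.0 kcal/mol for the isobutyl member and 33.7 kcal/mol for the propanoyl member.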